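Which bonds have to change in `c1c(ccc(c1)CNC(c1csc2c1c([nH]c[n:4]2)=O)=O)CN(C)C.[CH3:7][Cl:6]>>c1cc(ccc1CNC(=O)c1csc2c1c([nH]c[n+:4]2[CH3:7])=O)CN(C)C.[Cl-:6]`? N4-C7 forms and C7-Cl6 breaks, and the drawing touches no other bond. As drawn, the step is a halide displacement at carbon by a pyridine-type nitrogen. The substrate contains a six-membered ring fused to a five-membered ring that holds sulfur. N4 is a member of the six-membered ring, with two ring carbons as neighbours. The substrate holds further nitrogen atoms, and the drawn step involves N4 alone. In the reactants both partners are neutral; in the products N4 bears a formal positive charge and the methyl group of C7, and Cl6 bears a formal negative charge.

What has to be known before this step can be given a barrier at all? Which kind of energy, and counted from where? We fix the setting: gas-phase electronic energy, with barriers measured from the separated molecules, unless noted. The origin of geometries and energies is OrbMol v2, a neural network potential. The saddle point of the step then carries a barrier of 40.1 kcal/mol, in electronic energy, above the separated molecules. The path was traced from a single starting conformer.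

Is that one figure all that a sceptic needs? Free energy is the next kind to ask about, and it brings the vibrations into the count. The treatment of low modes after Grimme gives each vibration an entropy between that of a harmonic oscillator and that of a free rotor, closer to the rotor the softer the vibration, while zero-point energy and enthalpy stay harmonic. In free energy (298 K, 1 atm, Grimme's treatment of low modes), the barrier from the isolated molecules lies 11.8 kcal/mol higher than in electronic energy. The figure for the saddle point is then a barrier of 51.9 kcal/mol, in free energy, above the separate molecules.

From where is the barrier counted, once two partners are involved? A second count gives a barrier of 41.9 kcal/mol, in electronic energy, above the complex of both partners. The electronic barrier is 1.8 kcal/mol higher from the two partners' complex than from the separate molecules. In free energy, the second count gives a barrier of 44.3 kcal/mol, in free energy, above the partners' complex. The potential aims to copy ωB97M-V with def2-TZVPD.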